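`CC(=O)O[C@H:8](C)/[CH:3]=[CH:2]\[CH:4]=[CH2:1]`

Two bonds to one hydrogen define this step: H8-C1 forms and H8-C8 breaks. The hydrogen leaves the carbon that bears the acetate group and a methyl group, and it arrives at the methylene end of the diene.

What happens to the carbon chain between these two atoms? In the reactant `CC(=O)O[C@H:8](C)/[CH:3]=[CH:2]\[CH:4]=[CH2:1]` the double bonds are C3-C2 and C4-C1. In the product `CC(=O)O/[C:8](C)=[CH:3]\[CH:2]=[CH:4]/[CH3:1]` each of these is drawn single. C8-C3 rises to a double bond, and C2-C4 rises to a double bond as well. So the diene unit moves by one position along the chain, C8 becomes part of an enol acetate, and C1 becomes a methyl group.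

How high is the saddle point of this hydrogen shift? The convention comes before any number: energies are given in electronic energy at B3LYP-D3(BJ)/def2-SVP in the gas phase, unless something else is named, and a barrier is counted from the reactant at its lowest located minimum. The optimised structures yield a barrier of 36.1 kcal/mol in electronic energy above the reactant at its lowest located minimum at B3LYP-D3(BJ)/def2-SVP in the gas phase.

Where does the product lie against the reactant? For the two sides the calculation finds a reaction energy in electronic energy between the separate, relaxed molecules of the two sides at B3LYP-D3(BJ)/def2-SVP in the gas phase that comes to -4.6 kcal/mol.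

The saddle point and the minima on both sides are kept as they were optimised for everything below. What does the same set of structures give with another functional in the same basis set? The answer is a barrier of 34.0 kcal/mol in electronic energy above the reactant at its lowest located minimum at PBE0-D3(BJ)/def2-SVP//B3LYP-D3(BJ)/def2-SVP in the gas phase. Against the geometry's own level, in electronic energy in the gas phase, the change from B3LYP-D3(BJ)/def2-SVP to PBE0-D3(BJ)/def2-SVP//B3LYP-D3(BJ)/def2-SVP lowers the barrier, counted from the reactant at its lowest located minimum, by 2.2 kcal/mol. Its companion for the two sides is a reaction energy in electronic energy between the separate, relaxed molecules of the two sides at PBE0-D3(BJ)/def2-SVP//B3LYP-D3(BJ)/def2-SVP in the gas phase that comes to -5.4 kcal/mol.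

What of the next level by name? Here the result is a barrier of 39.4 kcal/mol in electronic energy above the reactant at its lowest located minimum at M06-2X/6-31G(d)//B3LYP-D3(BJ)/def2-SVP in the gas phase. As for the shift, in electronic energy in the gas phase, the change from B3LYP-D3(BJ)/def2-SVP to M06-2X/6-31G(d)//B3LYP-D3(BJ)/def2-SVP raises the barrier, counted from the reactant at its lowest located minimum, by 3.3 kcal/mol. Product and reactant are separated by a reaction energy in electronic energy between the separate, relaxed molecules of the two sides at M06-2X/6-31G(d)//B3LYP-D3(BJ)/def2-SVP in the gas phase that comes to -4.3 kcal/mol.

One level remains, with the triple-zeta basis set. What is the energy of reaction there? It is a reaction energy in electronic energy between the separate, relaxed molecules of the two sides at ωB97X-D/def2-TZVP//B3LYP-D3(BJ)/def2-SVP in the gas phase that comes to -3.4 kcal/mol. And the height of the saddle point? It comes out as a barrier of 40.9 kcal/mol in electronic energy above the reactant at its lowest located minimum at ωB97X-D/def2-TZVP//B3LYP-D3(BJ)/def2-SVP in the gas phase. Set against the level of the geometry, in electronic energy in the gas phase, the change from B3LYP-D3(BJ)/def2-SVP to ωB97X-D/def2-TZVP//B3LYP-D3(BJ)/def2-SVP raises the barrier, counted from the reactant at its lowest located minimum, by 4.8 kcal/mol.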